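Shown the step `C/[CH:9]=[CH:7]/[CH:3]=[CH2:5].COC(OC)[CH:8]=[O:6]>>COC(OC)[C@@H:8]1[CH2:5][CH:3]=[CH:7][C@@H:9](C)[O:6]1`, the forecaster reasoned that a carbonyl would be a poor partner for a diene unless something activated it. As drawn, from left to right, this step is a hetero-Diels-Alder reaction of a diene with a heterodienophile. Partner A is `[CH2:5]=[CH:3]/[CH:7]=[CH:9]/C`, which bears C3, C5, C7 and C9, and partner B is `COC([CH:8]=[O:6])OC`, which bears O6 and C8. As drawn, C5 and C9 are the two ends of the diene, and the methyl group sits on C9. C8 is the carbonyl carbon and carries the dimethoxymethyl group. Two bonds form, C5-C8 and C9-O6, and the product holds a six-membered ring with O6 in it. C3-C7 rises to a double bond. C5-C3, C7-C9 and C8-O6 each drops to a single bond.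

The forecaster reasoned that the two alkoxy groups on the acetal carbon would draw electron density from C8 and lower the empty orbital of the carbonyl somewhat. It expected the methyl group to raise the filled orbital of the diene a little. Even so, the forecaster judged that these two aids would be insufficient to make a gas-phase addition easy with no Lewis acid present. It reasoned, mistakenly, that the loss of translational and rotational freedom of two partners would push the enthalpy of activation upward as well; that loss is a cost in entropy, which raises the free energy of activation. The forecaster pictured the nucleophilic diene carbon C5 attacking the electrophilic carbonyl carbon C8, and it expected that bond to be well formed at the saddle point. It expected the carbon-oxygen bond C9-O6 to stay long there, with the methyl group stabilising a partial positive charge on C9. Weighing the two bonds and the partial flattening of the diene, the forecaster concluded that the saddle point would be central.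

The calculation follows the exo path, and the reacting atoms form a ring of six atoms at the transition state. The path has a single stage. The energies come next. Here the level is ωB97M-V/def2-TZVP//B3LYP-D3(BJ)/def2-SVP in the gas phase, energies are told in enthalpy and a barrier is measured from the separated molecules, save where something else is named. A first figure for the climb is a 12.7 kcal/mol barrier in electronic energy above the separated molecules at B3LYP-D3(BJ)/def2-SVP in the gas phase. The climb that concerns this discussion comes out as a 20.4 kcal/mol barrier in enthalpy above the separated molecules at ωB97M-V/def2-TZVP//B3LYP-D3(BJ)/def2-SVP in the gas phase. The blind forecast of 27.0 kcal/mol for the barrier in enthalpy above the separated molecules at ωB97M-V/def2-TZVP//B3LYP-D3(BJ)/def2-SVP in the gas phase lies 6.6 kcal/mol over the calculated value. The step as a whole carries a reaction energy of -27.3 kcal/mol in enthalpy between the separate, relaxed molecules of the two sides at ωB97M-V/def2-TZVP//B3LYP-D3(BJ)/def2-SVP in the gas phase.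

How is the cost of reaching the saddle point shared between the partners? The electronic distortion energy of partner A at B3LYP-D3(BJ)/def2-SVP in the gas phase, 23.9 kcal/mol, is larger than that of partner B, 14.5 kcal/mol. Against these costs stands an electronic interaction energy of -25.6 kcal/mol between the two distorted partners at the transition state at B3LYP-D3(BJ)/def2-SVP in the gas phase. On the frontier orbitals, the gap from the HOMO of partner A to the LUMO of partner B at B3LYP-D3(BJ)/def2-SVP, 5.1 eV, is smaller than the gap from the HOMO of partner B to the LUMO of partner A at B3LYP-D3(BJ)/def2-SVP, 6.2 eV.

The geometry of the saddle point is the next question. The optimised structure places C5-C8 at 2.06 Å at the transition state, and the path ends with C5-C8 at 1.55 Å at the product end of the path. The blind forecast of 2.05 Å for C5-C8 at the transition state is 0.01 Å shorter than the calculated value and counts as a hit. For the carbon-oxygen bond the calculation has C9-O6 at 2.07 Å, and the path ends with C9-O6 at 1.43 Å at the product end of the path. The blind forecast of 2.45 Å for C9-O6 at the transition state is 0.38 Å longer than the calculated value.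

Electronic structure gives a second view of the same point. Bond orders are Wiberg bond orders in the IAO basis and charges are IAO charges, at B3LYP-D3(BJ)/def2-SVP. The two new bonds carry a bond order of 0.46 for C5-C8 at the transition state and a bond order of 0.31 for C9-O6. Along the diene chain the calculation has a bond order of 1.42 for C3-C7, a bond order of 1.42 for C5-C3 and a bond order of 1.44 for C7-C9. The carbonyl shows a bond order of 1.46 for C8-O6. Charge moves between the molecules as well. Partner A has given up 0.23 e of charge at the transition state, and partner B has taken up 0.23 e of charge at the transition state.

How far has the bonding come? C5-C8 has covered 46% of the way to its product bond order at the transition state, and C9-O6 has covered 33% of the way to its product bond order. The two forming bonds have made 40% of their change in bond order on average. The pair of bonds shows a synchronicity of 0.83 at the transition state. The blind forecast that the transition state would be central does not hold: the saddle point is early.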